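Student: Both hydrogens leave the same carbon here, so how does the molecule get from `C1[O:2][CH2:1][C@H]2C[C@@H]12` to `[C-]1=[O+]C[C@@H]2C[C@H]12` and `[H][H]`, and how high is the climb?

Start with what the drawing shows. The reactant is a five-membered cyclic ether fused to a cyclopropane. C1 is a methylene carbon of the ether ring. On one side it is bonded to the ring oxygen O2, on the other to a carbon that belongs to both rings, and it carries the two hydrogens H1a and H1b. The labelled reaction is `C1[C@H]2C[O:2][CH2:1][C@@H]12>>C1[C@H]2C[O+:2]=[C-:1][C@@H]12.[H][H]`. The bond C1-H1a breaks, the bond C1-H1b breaks, and the new bond H1a-H1b forms. C1 and the two hydrogens make up a three-membered ring of reacting atoms, and O2 stands outside that ring. In the drawn product C1 bears a formal negative charge, O2 a formal positive one, and O2-C1 rises to a double bond.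

Before any number, here is what a forecaster expected from the structures alone. The forecaster reasoned that two bonds on one carbon would have to stretch while the two hydrogens were still too distant to bond well, so the barrier should be very high. It reasoned that trading two carbon-hydrogen bonds for one bond between the hydrogens and a carbene is costly, so the transition state should come late. The forecaster pictured an unsymmetrical departure, in which H1b would move away from C1 first and the bond between the hydrogens would form last. The forecaster thought that all of this would pass over a single saddle with no plateau on the way.

Now follow the path. Two conventions come first: energies are given in electronic energy at B3LYP-D3(BJ)/def2-SVP in the gas phase, unless something else is named, and a barrier is counted from the minimum at the reactant end of the path. Also, by bond order is meant the Wiberg bond order in the IAO basis.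

Look at the three reacting atoms near the start of the stretch, and compare the two bonds from C1 to hydrogen with each other: at 4% of the stretch of the path in which the bonds change the electronic energy at B3LYP-D3(BJ)/def2-SVP in the gas phase is 52.9 kcal/mol above the minimum at the reactant end of the path, with H1a-H1b at 1.48 Å (bond order 0.01), C1-H1a at 1.09 Å (0.92), C1-H1b at 1.50 Å (0.81).

Where is the top? The calculation places the transition state lies at 41% of the stretch of the path in which the bonds change. On the position of the saddle, the blind forecast that the transition state would be late does not hold: judged by how far the bond changes have come, the transition state is central. The height there comes out as a barrier of 84.1 kcal/mol in electronic energy above the minimum at the reactant end of the path at B3LYP-D3(BJ)/def2-SVP in the gas phase. A second functional on the same geometry gives a barrier of 88.3 kcal/mol in electronic energy above the minimum at the reactant end of the path at ωB97M-V/def2-TZVP//B3LYP-D3(BJ)/def2-SVP in the gas phase. The blind forecast of 82.0 kcal/mol for the barrier in electronic energy above the minimum at the reactant end of the path at B3LYP-D3(BJ)/def2-SVP in the gas phase was 2.1 kcal/mol too low.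

Past the top, keep your eye on the distance between the two hydrogens and on what still ties them to C1: at 77% of the stretch of the path in which the bonds change the electronic energy at B3LYP-D3(BJ)/def2-SVP in the gas phase is 76.8 kcal/mol above the minimum at the reactant end of the path, with H1a-H1b at 0.81 Å (bond order 0.82), C1-H1a at 1.71 Å (0.17), C1-H1b at 2.34 Å (0.13).

Do the three bonds change one by one? For each bond there is a halfway mark. In the computed path C1-H1b is half changed at 40% of the stretch of the path in which the bonds change, and C1-H1a is half changed at 47% of that stretch. For the new bond, H1a-H1b is half changed at 48% of that stretch. As for the sequence, the blind forecast that C1-H1b would change before H1a-H1b along the path has the numbers leaning in its favour: they put C1-H1b ahead, though not by enough on every measure for a firm call. That leaves the number of stages: the forecast that the path would run in one stage holds: along the path the bonds change in one stage.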